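For the step `C/[CH:1]=[N:8]\[NH:4][C:2](=O)C(N)=O>>[H]/[N:4]=[N:8]/[CH:1](C)[C:2](=O)C(N)=O`, how high is the barrier, and how far does that number differ from one level of theory to another?

C2-C1 has to form and N4-C2 has to break. So the carbonyl carbon C2 leaves N4 and ends up on C1, taking its oxygen and the neighbouring carbon with the amino group along. N4-N8 rises to a double bond and C1-N8 drops to a single bond: the carbon-nitrogen double bond of the reactant gives way to a nitrogen-nitrogen double bond in the product. C1 keeps its methyl group and its hydrogen, and N4 keeps its hydrogen, so no hydrogen changes place. At the saddle point the reacting atoms C1, N8, N4 and C2 form a ring of four atoms. The saddle point and the minima on both sides were optimised at B3LYP-D3(BJ)/def2-SVP, and every other level named below is a single point on those geometries.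

Three questions are open. What barrier do those geometries carry at their own level? What do the other levels give for this one saddle point? And by how much does each of them stand apart from the geometry's own level?

Energies are given in electronic energy at B3LYP-D3(BJ)/def2-SVP in the gas phase, unless something else is named, and a barrier is counted from the minimum at the reactant end of the path. The optimised structures themselves carry a barrier in electronic energy above the minimum at the reactant end of the path at B3LYP-D3(BJ)/def2-SVP in the gas phase that comes to 75.3 kcal/mol. The first single point uses the same basis set and leaves the dispersion term out. The calculation arrives there at a barrier in electronic energy above the minimum at the reactant end of the path at B3LYP/def2-SVP//B3LYP-D3(BJ)/def2-SVP in the gas phase that comes to 76.3 kcal/mol. The second single point changes both functional and basis set, and it comes out with a barrier in electronic energy above the minimum at the reactant end of the path at M06-2X/def2-TZVP//B3LYP-D3(BJ)/def2-SVP in the gas phase that comes to 79.3 kcal/mol. The third keeps the basis set of the second and takes another functional. It yields a barrier in electronic energy above the minimum at the reactant end of the path at ωB97M-V/def2-TZVP//B3LYP-D3(BJ)/def2-SVP in the gas phase that comes to 76.9 kcal/mol.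

The same four levels also give the separation of the two minima. The optimised structures have a reaction energy of 25.7 kcal/mol in electronic energy between the minima at the two ends of the path at B3LYP-D3(BJ)/def2-SVP in the gas phase. For the first single point the figure is a reaction energy of 26.5 kcal/mol in electronic energy between the minima at the two ends of the path at B3LYP/def2-SVP//B3LYP-D3(BJ)/def2-SVP in the gas phase. The second single point has a reaction energy of 23.2 kcal/mol in electronic energy between the minima at the two ends of the path at M06-2X/def2-TZVP//B3LYP-D3(BJ)/def2-SVP in the gas phase. The third has a reaction energy of 21.0 kcal/mol in electronic energy between the minima at the two ends of the path at ωB97M-V/def2-TZVP//B3LYP-D3(BJ)/def2-SVP in the gas phase.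

Now the shifts in the barrier, in the same order. The dispersion term comes in for the pair that shares its basis set: at B3LYP-D3(BJ)/def2-SVP, in electronic energy, the D3(BJ) dispersion term moves the barrier, counted from the minimum at the reactant end of the path, by 1.0 kcal/mol, which counts as about the same. For the second single point, in electronic energy in the gas phase, the change from B3LYP-D3(BJ)/def2-SVP to M06-2X/def2-TZVP//B3LYP-D3(BJ)/def2-SVP raises the barrier, counted from the minimum at the reactant end of the path, by 4.0 kcal/mol. For the third, in electronic energy in the gas phase, the change from B3LYP-D3(BJ)/def2-SVP to ωB97M-V/def2-TZVP//B3LYP-D3(BJ)/def2-SVP raises the barrier, counted from the minimum at the reactant end of the path, by 1.6 kcal/mol.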